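Bonds to sort out by label, in this step: `F[C:4]1=[C:3](Cl)[CH2:2][N:5]=[N:1][CH2:6]1>>F[C:4]([C:3](Cl)=[CH2:2])=[CH2:6].[N:5]#[N:1]`. The step drawn here, read from left to right, is a retro-Diels-Alder loss of dinitrogen from a 3,6-dihydropyridazine to a diene. Two bonds break, C2-N5 and C6-N1, and these are the two carbon-nitrogen bonds of the ring. No bond on the list joins atoms that start out unbonded: what gets made here is bond order between neighbours already linked. The reactant `F[C:4]1=[C:3](Cl)[CH2:2][N:5]=[N:1][CH2:6]1` is a six-membered ring of four carbons and two nitrogens. Walking round it with the labels: N1 is double-bonded to N5, N5 is singly bonded to the methylene carbon C2, C2 is singly bonded to C3, C3 is double-bonded to C4, C4 is singly bonded to the methylene carbon C6, and C6 is singly bonded back to N1. C3 carries chlorine and C4 carries fluorine, one halogen on each end of the ring's carbon-carbon double bond. C2 and C6 each carry two hydrogens and no other substituent, and N1 and N5 carry nothing beyond their ring neighbours. C2 and C6 each stand between one nitrogen and one halogen-bearing carbon. Every atom is formally uncharged as drawn. Across the step, C2-C3 rises to a double bond, C4-C6 rises to a double bond, N1-N5 rises to a triple bond, and C3-C4 drops to a single bond. The ring is open on the product side and there are two molecules: dinitrogen `[N:5]#[N:1]`, its atoms N1 and N5 bearing nothing but each other, and the open-chain diene `[CH2:6]=[C:4](F)[C:3](=[CH2:2])Cl`. The diene has a methylene end at C2 and another at C6, with chlorine on C3 and fluorine on C4. Counted from the reactant at its lowest located minimum; in this class one molecule passes through the saddle point; all at B3LYP-D3(BJ)/def2-SVP, geometries and harmonic frequencies too, as an ideal gas at 298.15 K and 1 atm. Added here are the changes in zero-point energy and thermal enthalpy and the entropy term, which is minus the temperature times the change in entropy. In electronic energy 10.1 kcal/mol, in free energy 8.8 kcal/mol: this reaction's correction comes to -1.3 kcal/mol. 337 reactions of the class are counted: their median correction is -1.9 kcal/mol, and four of five run from -2.3 kcal/mol to -1.3 kcal/mol; here it lies at the upper end of that range. Among these reactions a correction of -1.9 kcal/mol brought the electronic barrier to the one in free energy, within a margin of 0.6 kcal/mol, in at least four cases in five. For this reaction the median correction gives 8.2 kcal/mol, the computed barrier 8.8 kcal/mol: a gap of 0.6 kcal/mol, inside the margin.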